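`C[CH:8]=[N+:7]=[N-:2].FC(F)[C:4]#[CH:9]`

The bonds we have to make are C8-C4 and N2-C9, and we read them straight off the drawing on the board: `C[CH:8]=[N+:7]=[N-:2].FC(F)[C:4]#[CH:9]>>C[C@@H:8]1[N:7]=[N:2][CH:9]=[C:4]1C(F)F`. As drawn, from left to right, this step is a 1,3-dipolar cycloaddition of a diazo compound to an alkyne. Let us go through the atoms slowly. On the left stands `C[CH:8]=[N+:7]=[N-:2]`. Its carbon C8 carries a methyl group and a hydrogen and is double-bonded to N7; N7 is double-bonded in turn to the terminal nitrogen N2. N7 bears a formal positive charge and N2 a formal negative charge. Beside it stands `[CH:9]#[C:4]C(F)F`, where C4 and C9 share a triple bond, C9 carries a hydrogen and C4 carries the difluoromethyl group. On the right stands `C[C@@H:8]1[N:7]=[N:2][CH:9]=[C:4]1C(F)F`. Its ring has five atoms. Walking round it we meet C8, N7, N2, C9 and C4. So C8 ends up bonded to C4, and N2 to C9. No bond of the drawing is lost outright. C8-N7 drops to a single bond, C4-C9 goes from a triple bond on the left to a double bond in the ring, and N7-N2 is drawn double on both sides.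

Now the ground rules we work by. For the energies, unless something else is named, an energy here is an electronic energy at B3LYP-D3(BJ)/def2-SVP in the gas phase and a barrier is counted from the complex of the two partners. For the bonds, by bond order is meant the Wiberg bond order in the IAO basis. With those on the board we follow the two new bonds, C8-C4 and N2-C9, along the path from the two partners toward the ring.

Where does the transition state lie? The transition state comes at 32% of the stretch of the path in which the bonds change. How far have the bond changes come there? Judged by how far the bond changes have come at the transition state, 24% on average (under 40% early, over 60% late), the transition state is early; the per cent of the stretch says where it lies on the way, which is another measure. What do C8-C4 and N2-C9 measure there? 32% of the way along the stretch of the path in which the bonds change, the electronic energy at B3LYP-D3(BJ)/def2-SVP in the gas phase lies 11.6 kcal/mol above the complex of the two partners; C8-C4 measures 2.28 Å (bond order 0.27), N2-C9 measures 2.34 Å (0.25). How high is the barrier? The calculation gives a barrier that comes to 11.6 kcal/mol above the complex of the two partners, in electronic energy at B3LYP-D3(BJ)/def2-SVP in the gas phase. Beside it stands a barrier that comes to 13.3 kcal/mol above the complex of the two partners, in electronic energy at ωB97M-V/def2-TZVP//B3LYP-D3(BJ)/def2-SVP in the gas phase.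

Now we keep our eyes on C8 and C4, and on N2 and C9, toward the ring. What do C8-C4 and N2-C9 measure near the close of the stretch? 99% of the way along the stretch of the path in which the bonds change, the electronic energy at B3LYP-D3(BJ)/def2-SVP in the gas phase lies 45.2 kcal/mol below the complex of the two partners; C8-C4 measures 1.54 Å (bond order 0.97), N2-C9 measures 1.55 Å (1.02). The path goes on beyond the point at 99% of that stretch: the energy there is still 9.6 kcal/mol above the minimum at the product end of the path. The calculation puts the step at a reaction energy of -54.8 kcal/mol between the minima at the two ends of the path, in electronic energy at B3LYP-D3(BJ)/def2-SVP in the gas phase.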